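In `COC(=O)O[CH2:1][C:9](=O)[N:4]=[N+:8]=[N-:5]>>COC(=O)O[CH2:1][N:4]=[C:9]=O.[N:8]#[N:5]`, a methyl carbonate group is bonded through an oxygen atom to the methylene carbon C1, and an azide group is bonded through N4 to the carbonyl carbon C9. As drawn, from left to right, this step is a Curtius rearrangement.

The reactant `COC(=O)O[CH2:1][C:9](=O)[N:4]=[N+:8]=[N-:5]` is an acyl azide. C1 carries two hydrogen atoms and the carbonate oxygen, and its one bond to another carbon is the single bond to C9. C9 has three neighbours: C1, its carbonyl oxygen and N4. The azide group is a chain of three nitrogen atoms. N4 is joined to C9 by a single bond and to N8 by a double bond. N8 carries a formal positive charge and is joined by a double bond to N5, which carries a formal negative charge. The five reacting atoms are therefore C1, C9, N4, N8 and N5.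

C1 and N4 are both bonded to C9 in the reactant, so the new bond joins two neighbours of one carbon. C1-N4 forms. C1-C9 breaks, and N4-N8 breaks in the same step. C9-N4 rises to a double bond, and N8-N5 rises to a triple bond. The methyl carbonate group stays intact on C1, C1 keeps both hydrogen atoms, and the carbonyl oxygen stays on C9.

The organic product is the isocyanate `COC(=O)O[CH2:1][N:4]=[C:9]=O`. What is new in it is the bond from C1 to nitrogen and the pair of double bonds at C9, one to N4 and one to oxygen. The second product is neutral dinitrogen, `[N:8]#[N:5]`, made up of N8 and N5.

In this class one molecule passes through the saddle point; level, geometries and harmonic frequencies: B3LYP-D3(BJ)/def2-SVP; an ideal gas, 298.15 K, 1 atm; barriers count from the reactant at its lowest located minimum. From electronic to Gibbs free energy a barrier adds three changes: zero-point energy, thermal enthalpy, and entropy times minus the temperature. This reaction's barrier: 38.3 kcal/mol in electronic energy, 34.5 kcal/mol in free energy; the correction is -3.8 kcal/mol. By itself the entropy term is -1.3 kcal/mol: on one molecule's way to the saddle point, translation and nearly all rotation stay as they were. In the 220 reactions counted for this class the median correction is -3.6 kcal/mol, four in five from -4.9 kcal/mol to -3.1 kcal/mol; here it lies inside that range. Among these reactions a correction of -3.6 kcal/mol brought the electronic barrier to the one in free energy, within a margin of 1.3 kcal/mol, in at least four cases in five. Here: 38.3 kcal/mol less 3.6 kcal/mol leaves 34.7 kcal/mol, against 34.5 kcal/mol computed: 0.2 kcal/mol apart, inside the margin. B3LYP-D3(BJ)/def2-SVP puts this step's electronic barrier too high: on the same geometries ωB97M-V/def2-TZVP gives 31.0 kcal/mol.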